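`[CH:1]#[N+:3][NH-:7].C=CCN1C(=O)[CH:8]=[CH:4]C1=O`

Two bonds have to be made here: C1-C8 forms and N7-C4 forms. No bond breaks outright. The starting materials are the three-atom piece `[CH:1]#[N+:3][NH-:7]`, whose ends are the carbon C1 and the nitrogen N7 with N3 between them, and the imide `C=CCN1C(=O)[CH:8]=[CH:4]C1=O`, a five-membered ring that holds the C8-C4 double bond between its two carbonyl groups and carries an allyl group on its nitrogen. The product is `C=CCN1C(=O)[C@H:8]2[CH:1]=[N:3][NH:7][C@H:4]2C1=O`.

Reading the drawings side by side shows what goes along with the two new bonds. C1-N3 drops to a double bond. C8-C4 drops to a single bond. The allyl group and both carbonyl groups are drawn the same on either side of the arrow, so they are spectators as far as the drawings go. The reacting atoms C1, N3, N7, C4 and C8 form a ring of five atoms at the transition state, and the same five atoms make up the new ring that is fused onto the imide in the product.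

Three things are open. How high is the climb? Where on the path does the top lie? And how do the two new bonds stand against each other at the top, one being a bond between two carbons and the other a bond between nitrogen and carbon?

Some conventions come ahead of the numbers. For all the energies, what follows is electronic energy at B3LYP-D3(BJ)/def2-SVP in the gas phase wherever nothing else is named, with each barrier counted from the complex of the two partners. For everything said on bonding, the bond orders are of Wiberg's kind, in the IAO basis and the charges are IAO charges.

Now walk the path from the reactant end. The thing to look at near the start is the pair of gaps between the ends of the three-atom piece and the two alkene carbons. In the calculation, 3% into the stretch of the path in which the bonds change, the electronic energy at B3LYP-D3(BJ)/def2-SVP in the gas phase stands at 2.6 kcal/mol above the complex of the two partners; C1-C8 is 2.69 Å long (bond order 0.07), N7-C4 is 2.66 Å long (0.07).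

Next, keep watching the same two gaps and go on to the top of the energy curve. As for its place, the transition state comes at 32% of the stretch of the path in which the bonds change. At that spot, 32% into the stretch of the path in which the bonds change, the electronic energy at B3LYP-D3(BJ)/def2-SVP in the gas phase stands at 5.7 kcal/mol above the complex of the two partners; C1-C8 is 2.32 Å long (bond order 0.25), N7-C4 is 2.38 Å long (0.22).

How do the two new bonds compare there? By the computed bond orders, C1-C8 and N7-C4 are about equally far along at the transition state. As for the character of the top, judged by how far the bond changes have come, the transition state is early. As for the course of the whole event, along the path the bonds change in one stage.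

That leaves the height of the climb. The path's own top amounts to a barrier of 5.7 kcal/mol in electronic energy above the complex of the two partners at B3LYP-D3(BJ)/def2-SVP in the gas phase. A single-point energy on the same geometries gives a barrier of 6.8 kcal/mol in electronic energy above the complex of the two partners at ωB97M-V/def2-TZVP//B3LYP-D3(BJ)/def2-SVP in the gas phase.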